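I read the drawing first: `Cc1ccc([C:3](=[O:4])[CH:8]=[C:10]=[O:7])cc1.CO[C:5]#[CH:9]>>CO[c:5]1[o:4][c:3](-c2ccc(C)cc2)[cH:8][c:10](=[O:7])[cH:9]1`. C3 carries an aryl ring with a methyl group on it, and O4 sits on C3 as a carbonyl oxygen. C8 bears one hydrogen and links C3 to C10. C10 is the ketene carbon, with O7 on it. In the other partner, C5 carries a methoxy group and C9 carries a hydrogen. C5 and C9 are the two ends of a triple bond. Which bonds must form? I see two: O4-C5 and C10-C9. The new ring in the product holds six atoms.

As drawn, from left to right, this step is a [4+2] cycloaddition of an alpha-oxoketene with an alkyne to a 4H-pyran-4-one.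

Before any number, I take up the forecaster's reasoning. The forecaster reasoned that the two partners were well matched in polarity. It reasoned that the four-atom unit was flat and already in the reactive conformation. It reasoned that the alkyne was small and unhindered. The forecaster judged the barrier from those points. The forecaster reasoned that an alkyne pi bond and the ketene carbon-carbon pi bond were traded for two sigma bonds. It reasoned that the ketone, the ring oxygen and the methoxy group would be in conjugation in the product. The forecaster expected a release of energy from that trade.

Now I need numbers. Unless something else is named, an energy here is an electronic energy at ωB97M-V/def2-TZVP on geometries from B3LYP-D3(BJ)/def2-SVP in the gas phase, and a barrier is counted from the separated molecules. I commit to the barrier first. The calculation gives a barrier of 10.2 kcal/mol in electronic energy above the separated molecules at ωB97M-V/def2-TZVP//B3LYP-D3(BJ)/def2-SVP in the gas phase. The blind forecast of 11.0 kcal/mol for the barrier in electronic energy above the separated molecules at ωB97M-V/def2-TZVP//B3LYP-D3(BJ)/def2-SVP in the gas phase came out 0.8 kcal/mol too high, which counts as a hit.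

Next I keep the saddle point and change the kind of energy. The zero-point correction brings me to a barrier of 11.1 kcal/mol in electronic energy with zero-point energy above the separated molecules at ωB97M-V/def2-TZVP//B3LYP-D3(BJ)/def2-SVP in the gas phase. Enthalpy gives me a barrier of 10.7 kcal/mol in enthalpy above the separated molecules at ωB97M-V/def2-TZVP//B3LYP-D3(BJ)/def2-SVP in the gas phase. Free energy is the next stop, and there I note a barrier of 22.7 kcal/mol in free energy (harmonic, 1 atm) above the separated molecules at ωB97M-V/def2-TZVP//B3LYP-D3(BJ)/def2-SVP in the gas phase. The low modes after Grimme work like this: each vibration's entropy lies between that of a harmonic oscillator and that of a free rotor, the softer vibration sitting closer to the rotor, while zero-point energy and enthalpy stay harmonic. With that treatment I write down a barrier of 23.8 kcal/mol in free energy (low modes after Grimme, 1 atm) above the separated molecules at ωB97M-V/def2-TZVP//B3LYP-D3(BJ)/def2-SVP in the gas phase. I switch the standard state now. The harmonic treatment stands at a barrier of 20.8 kcal/mol in free energy (harmonic, 1 M) above the separated molecules at ωB97M-V/def2-TZVP//B3LYP-D3(BJ)/def2-SVP in the gas phase. The Grimme treatment stands at a barrier of 21.9 kcal/mol in free energy (low modes after Grimme, 1 M) above the separated molecules at ωB97M-V/def2-TZVP//B3LYP-D3(BJ)/def2-SVP in the gas phase.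

Now the same geometries with other levels. With the saddle point and the minima on both sides kept as optimised at B3LYP-D3(BJ)/def2-SVP, the barrier in electronic energy above the separated molecules in the gas phase comes to 3.2 kcal/mol at B3LYP-D3(BJ)/def2-SVP, 7.1 kcal/mol at B3LYP/6-31G(d), 6.7 kcal/mol at M06-2X/6-31G(d), 10.5 kcal/mol at M06-2X/def2-TZVP and 10.2 kcal/mol at ωB97M-V/def2-TZVP. I measure each against the geometry's own level. First, going from B3LYP-D3(BJ)/def2-SVP to B3LYP/6-31G(d)//B3LYP-D3(BJ)/def2-SVP, in electronic energy in the gas phase, raises the barrier, counted from the separated molecules, by 3.9 kcal/mol. Next, going from B3LYP-D3(BJ)/def2-SVP to M06-2X/6-31G(d)//B3LYP-D3(BJ)/def2-SVP, in electronic energy in the gas phase, raises the barrier, counted from the separated molecules, by 3.5 kcal/mol. Then, going from B3LYP-D3(BJ)/def2-SVP to M06-2X/def2-TZVP//B3LYP-D3(BJ)/def2-SVP, in electronic energy in the gas phase, raises the barrier, counted from the separated molecules, by 7.3 kcal/mol.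

Last, where does the step lead? The path ends with a -64.2 kcal/mol reaction energy in electronic energy between the minima at the two ends of the path at ωB97M-V/def2-TZVP//B3LYP-D3(BJ)/def2-SVP in the gas phase. The geometry's own level gives a -67.7 kcal/mol reaction energy in electronic energy between the minima at the two ends of the path at B3LYP-D3(BJ)/def2-SVP in the gas phase. The separated molecules show a -70.7 kcal/mol reaction energy in electronic energy between the separate, relaxed molecules of the two sides at ωB97M-V/def2-TZVP//B3LYP-D3(BJ)/def2-SVP in the gas phase. The blind forecast of -55.0 kcal/mol for the reaction energy in electronic energy between the separate, relaxed molecules of the two sides at ωB97M-V/def2-TZVP//B3LYP-D3(BJ)/def2-SVP in the gas phase came out 15.7 kcal/mol too high.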